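`[c:3]1c(N(C(=O)Nc2ncc(C#N)nc2)C[CH:8]=[CH2:1])c(OC)cc(c1)CN1CCCC1`

How far apart do C1 and C3 stand at the transition state of this step? The drawn structures come first: `[c:3]1c(N(C(=O)Nc2ncc(C#N)nc2)C[CH:8]=[CH2:1])c(OC)cc(c1)CN1CCCC1>>[CH:8]1[CH2:1][c:3]2c(N(C1)C(Nc1ncc(nc1)C#N)=O)c(cc(CN1CCCC1)c2)OC`. The drawing shows an attack of an aryl radical on an allyl group that closes a six-membered ring.

On the left, C3 is the benzene ring carbon with the unpaired electron. One of its neighbours is a ring carbon that carries the nitrogen. The next ring carbon along bears a methoxy group, and a pyrrolidine ring hangs from the benzene ring through a methylene group, one ring carbon away from C3. The nitrogen carries the allyl group and a carbonyl group, and the carbonyl group is linked through a second nitrogen to a pyrazine ring with a cyano group. In the allyl group, a methylene group joins the nitrogen to C8, and C8 is double-bonded to the terminal carbon C1.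

On the right, C1-C3 is the new bond, and nothing breaks as drawn. C1-C8 falls to a single bond, and the unpaired electron is drawn on C8. How long is the forming bond at the transition state? What does the allyl bond look like there? How high does the barrier lie, and where does the step finish?

The calculation finds C1-C3 measuring 2.33 Å at the saddle point, and the new ring has C1-C3 at 1.51 Å at the end of the path. Side by side, the three structures have C1-C8 of length 1.32 Å at the start of the path, C1-C8 at 1.35 Å in the transition state and C1-C8 at 1.49 Å at the end of the path.

Now the energies, where barriers start from the minimum at the start of the path, in gas-phase free energy (1 atm, 298 K, low modes after Grimme). The coordinates and energies rest on a neural network potential, OrbMol v2. This step has a barrier that comes to 5.7 kcal/mol. It finishes with a reaction energy of -37.1 kcal/mol between the path's two minima. The barrier comes from a single starting conformer. The potential approximates ωB97M-V in def2-TZVPD.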